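`O[CH:1]=[O:7].C[CH:3]1C[NH:4]1`

Note to self, start with the ring of reacting atoms at the saddle point: it has four members, C1, N4, C3 and O7, in the reaction `O[CH:1]=[O:7].C[CH:3]1C[NH:4]1>>C[CH:3]1C[NH:4][CH:1](O)[O:7]1`. In this step a carbon-nitrogen bond forms, a carbon-oxygen bond forms, a carbon-nitrogen bond breaks and a carbon-oxygen double bond becomes a single bond; the steps of its class, steps that start from two molecules, taken from a public data set and computed anew, all share this pattern of bonds between the same elements. For the class it counts which bonds change and which of them share an atom, nothing else in the molecules; no member has more than 10 non-hydrogen atoms.

Now this step's own molecules. One partner is formic acid: C1 carries one hydrogen, a hydroxyl group and the doubly bonded O7. The other is methylaziridine, a three-membered ring made of N4, C3 and a methylene carbon. C3 carries the methyl group and one hydrogen, and N4 carries one hydrogen. Watch which ring carbon is involved here: the reacting one is C3, the carbon with the methyl group on it. On the nitrogen side, N4-C1 forms, joining the ring nitrogen to the acid carbon. On the oxygen side, C3-O7 forms, joining the carbonyl oxygen to the methyl-bearing ring carbon. C3-N4 breaks, and that opens the three-membered ring. C1-O7 drops to a single bond. New in the product is a five-membered ring of O7, C1, N4, the methylene carbon and C3. In it C1 bears hydrogen, hydroxyl, N4 and O7, and O7 is a ring oxygen between C1 and C3. N4 now bears its hydrogen, C1 and the methylene carbon, while C3 bears methyl, hydrogen, O7 and the methylene carbon.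

The two barriers told here count from the separated molecules; in this class two molecules meet at the saddle point; all at B3LYP-D3(BJ)/def2-SVP, geometries and harmonic frequencies too, as ideal gases at 298.15 K and 1 atm each. A free energy of activation holds more than the electronic barrier: the changes in zero-point energy and thermal enthalpy, and the entropy change times minus the temperature. For this step the calculation gives 46.6 kcal/mol in electronic energy and 57.7 kcal/mol in free energy: its correction is +11.1 kcal/mol. By itself the entropy term is +11.8 kcal/mol: two molecules that moved freely are one unit at the saddle point, and that motion is now vibration. The class is counted over 120 steps: their median correction is +14.0 kcal/mol, and four in five of them fall between +11.8 kcal/mol and +15.4 kcal/mol; the step told here lies under that range. On a further step of the class add 14.0 kcal/mol to the electronic barrier and keep a margin of 2.2 kcal/mol: that held in at least four of five counted steps. The rule's answer for this step is 60.6 kcal/mol, the calculated barrier 57.7 kcal/mol; they part by 2.9 kcal/mol: outside the margin.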